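`C=CC[N:1]=[N+:7]=[N-:9].COCC[C:5]#[CH:2]>>C=CC[n:1]1[n:7][n:9][cH:2][c:5]1CCOC`

`C[N:1]=[N+:7]=[N-:9].COCC[C:5]#[CH:2]>>COCC[c:5]1[n:1](C)[n:7][n:9][cH:2]1`

As drawn, from left to right, either reaction is a 1,3-dipolar cycloaddition of an azide to an alkyne.

Both the allyl member and the methyl member start from one alkyne, a four-carbon chain capped by a methoxy group. In this alkyne, C2 is the terminal carbon and carries a hydrogen, while C5, joined to C2 by the triple bond, carries the methoxyethyl chain. The other reactant in each reaction is an organic azide, an unbranched chain of three nitrogen atoms: N1 bears the substituent, N7 in the centre has a formal positive charge, and N9 at the end has a formal negative charge. Two bonds form in each reaction, N1-C5 and N9-C2, and no bond breaks. These two new bonds close a five-membered ring of N1, N7, N9, C2 and C5, in which N1-N7, N7-N9 and C5-C2 remain as ring bonds. The one group that is changed stands on N1, an atom that gains a bond: the methyl member has a methyl group there, and the allyl member has an allyl group. The allyl group is bonded to N1 through its methylene carbon, and that carbon separates N1 from a carbon-carbon double bond, which is drawn alike in reactant and product. The products are triazoles, with three adjacent nitrogen atoms in the ring. Each has the varied group on N1, the methoxyethyl chain on the neighbouring C5 and a hydrogen on C2.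

The numbers compared are barriers at B3LYP-D3(BJ)/def2-SVP in the gas phase; each structure is optimised at B3LYP-D3(BJ)/def2-SVP, and the harmonic frequencies are computed on it at the same level; the zero of both barriers is the separated molecules; a gap is called only where it is larger than 1.0 kcal/mol; 298.15 K and 1 atm, ideal gas, are the conditions of the free energies; two freely moving molecules have become one body at the saddle point, which trades translation and rotation for vibration, and the free energy counts this trade where the electronic energy does not. The barriers in electronic energy are 13.2 kcal/mol for the allyl member and 15.9 kcal/mol for the methyl member; the allyl member's is the lower by 2.7 kcal/mol. For the allyl member the barrier in free energy is 26.8 kcal/mol, for the methyl member it is 27.5 kcal/mol; the gap, 0.7 kcal/mol, is too close to call. The barriers move by +13.6 kcal/mol for the allyl member and by +11.6 kcal/mol for the methyl member between electronic energy and free energy; taken as the methyl member's barrier less the allyl member's, the gap is +2.7 kcal/mol in electronic energy and +0.7 kcal/mol in free energy, a move of 2.0 kcal/mol. Taking the counted pairs of the class together, 420 pairs of 327 reactions, barriers move by 12.5 kcal/mol in the median, gaps by 0.5 kcal/mol, each taken without its sign; in eight of ten pairs the gap moves by 1.0 kcal/mol at most; counted over the 226 pairs whose gap is called in electronic energy: the same order in free energy in 165, the other order in 3, too close to call in 58; this pair is among those counted. When a further pair of the class is taken up, the gap in electronic energy stands for the gap in free energy, give or take 1.0 kcal/mol in eight cases of ten; a single barrier is another matter: its median move, 12.5 kcal/mol, is at least twice the gap's, 0.5 kcal/mol; the 1.0 kcal/mol comes from the spread of the gaps' moves and holds nothing of the error of the harmonic treatment. For this pair the gap's move is 2.0 kcal/mol: beyond the 1.0 kcal/mol of eight in ten; the pair's order, called in electronic energy, comes too close to call in free energy.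

How often such an estimate holds was counted on some computed cases of the class; for further cases it may hold less often.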